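Before anything else, what sits on the reacting atoms? The reaction as drawn is `F[C:10]([CH:4]=[C:9]=[O:1])=[O:8].FC(F)(F)[CH:5]=[O:6]>>FC(F)(F)[C@H:5]1[O:8][C:10](F)=[CH:4][C:9](=[O:1])[O:6]1`. C10 carries a fluorine and the oxygen O8, and C4 links C10 to C9, the central ketene carbon, which bears O1. In the other molecule C5 carries a trifluoromethyl group and a hydrogen, and it is double-bonded to O6. Two bonds form, O8-C5 and C9-O6, and they close the ring of the product.

As drawn, from left to right, this step is a [4+2] cycloaddition of an alpha-oxoketene with a carbonyl compound to a 1,3-dioxin-4-one.

How hard should that be? The forecaster reasoned that the fluorine on C10 and the acyl carbonyl would pull electron density from the ketene, so O6 should add to C9 readily. It reasoned that the trifluoromethyl group would make C5 unusually electrophilic, and it expected O8 to bond there readily. The forecaster reasoned that no solvent would be present to stabilise charge separation. On the energy of the whole step, the forecaster reasoned that two sigma bonds would replace one cumulene pi bond and one carbonyl pi bond. It expected the loss of the cumulated ketene system to make the step clearly downhill.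

A barrier is a difference: of what, and from where? Barriers are counted from the separated molecules; unless something else is named they are given in electronic energy, in the gas phase, at ωB97M-V/def2-TZVP//B3LYP-D3(BJ)/def2-SVP. On that convention the calculation finds a barrier in electronic energy above the separated molecules at ωB97M-V/def2-TZVP//B3LYP-D3(BJ)/def2-SVP in the gas phase that comes to 6.3 kcal/mol. For this height, the blind forecast of 12.0 kcal/mol for the barrier in electronic energy above the separated molecules at ωB97M-V/def2-TZVP//B3LYP-D3(BJ)/def2-SVP in the gas phase was 5.7 kcal/mol too high.

Does a change in the kind of energy move that figure? Zero-point energy comes in first, and the calculation has a barrier in electronic energy with zero-point energy above the separated molecules at ωB97M-V/def2-TZVP//B3LYP-D3(BJ)/def2-SVP in the gas phase that comes to 8.3 kcal/mol. What does enthalpy make of it? The saddle point then shows a barrier in enthalpy above the separated molecules at ωB97M-V/def2-TZVP//B3LYP-D3(BJ)/def2-SVP in the gas phase that comes to 7.4 kcal/mol. And free energy? The harmonic treatment brings a barrier in free energy (harmonic, 1 atm) above the separated molecules at ωB97M-V/def2-TZVP//B3LYP-D3(BJ)/def2-SVP in the gas phase that comes to 22.2 kcal/mol. With the low modes after Grimme the result is a barrier in free energy (low modes after Grimme, 1 atm) above the separated molecules at ωB97M-V/def2-TZVP//B3LYP-D3(BJ)/def2-SVP in the gas phase that comes to 22.5 kcal/mol.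

Which reference state is meant? A standard state fixes the conditions at which each species is counted when a free energy is quoted, and for dissolved species that is a fixed molar concentration in place of a fixed gas pressure. Harmonic free energy on that footing is a barrier in free energy (harmonic, 1 M) above the separated molecules at ωB97M-V/def2-TZVP//B3LYP-D3(BJ)/def2-SVP in the gas phase that comes to 20.3 kcal/mol. With the low modes after Grimme it is a barrier in free energy (low modes after Grimme, 1 M) above the separated molecules at ωB97M-V/def2-TZVP//B3LYP-D3(BJ)/def2-SVP in the gas phase that comes to 20.6 kcal/mol.

Must the count start from the separated molecules? The two partners also form a complex, and from there the calculation has a barrier in electronic energy above the complex of the two partners at ωB97M-V/def2-TZVP//B3LYP-D3(BJ)/def2-SVP in the gas phase that comes to 11.4 kcal/mol. The free energy of the previous sentences, counted from that complex, is a barrier in free energy (low modes after Grimme, 1 M) above the complex of the two partners at ωB97M-V/def2-TZVP//B3LYP-D3(BJ)/def2-SVP in the gas phase that comes to 14.6 kcal/mol. Counted from the complex of the two partners the barrier in electronic energy at B3LYP-D3(BJ)/def2-SVP in the gas phase is 7.5 kcal/mol higher than counted from the separated molecules. The depth of the complex is no sharp number here: in a double-zeta basis close partners borrow each other's basis functions, and that lowers both the complex and the transition state by a few kcal/mol against the separated molecules.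

Where does the step lead? The path shows a -13.6 kcal/mol reaction energy in electronic energy between the minima at the two ends of the path at B3LYP-D3(BJ)/def2-SVP in the gas phase. It also has a -13.5 kcal/mol reaction energy in electronic energy between the minima at the two ends of the path at ωB97M-V/def2-TZVP//B3LYP-D3(BJ)/def2-SVP in the gas phase. The two sides show a -19.6 kcal/mol reaction energy in electronic energy between the separate, relaxed molecules of the two sides at ωB97M-V/def2-TZVP//B3LYP-D3(BJ)/def2-SVP in the gas phase. The blind forecast of -30.0 kcal/mol for the reaction energy in electronic energy between the separate, relaxed molecules of the two sides at ωB97M-V/def2-TZVP//B3LYP-D3(BJ)/def2-SVP in the gas phase was 10.4 kcal/mol too low.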